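`CC/[CH:6]=[CH:1]/[CH:9]=[CH2:5].O=C[C:7](F)=[CH2:8]`

Both reactions use the same dienophile, `[CH2:8]=[C:7](F)C=O`. Its C7 carries a fluorine and a formyl group, and its C8 is a methylene end with neither. The diene has a methylene end at C5, and its other end, C6, carries the group that is changed. The ethyl member is drawn as `CC/[CH:6]=[CH:1]/[CH:9]=[CH2:5].O=C[C:7](F)=[CH2:8]>>CC[C@@H:6]1[CH:1]=[CH:9][CH2:5][CH2:8][C@:7]1(F)C=O`, and the trifluoromethyl member as `FC(F)(F)/[CH:6]=[CH:1]/[CH:9]=[CH2:5].O=C[C:7](F)=[CH2:8]>>O=C[C@:7]1(F)[C@H:6](C(F)(F)F)[CH:1]=[CH:9][CH2:5][CH2:8]1`. Two bonds form, C5-C8 and C6-C7, so a six-membered ring closes and the changed group sits directly on an atom that gains a bond.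

What should this change at C6 do to the barrier? The forecaster reasoned that the ethyl group would raise the filled orbital of the diene and tighten its match with the empty orbital of the dienophile. It reasoned that the trifluoromethyl group would pull density out of the diene and loosen that match. The forecaster expected the ethyl member to have the lower barrier and guessed a size for the gap.

What follows is electronic energy at ωB97M-V/def2-TZVP on geometries from B3LYP-D3(BJ)/def2-SVP in the gas phase, with each barrier counted from the separated molecules, wherever nothing else is named. The blind forecast that the ethyl member would have the lower barrier holds: the barrier in electronic energy above the separated molecules at ωB97M-V/def2-TZVP//B3LYP-D3(BJ)/def2-SVP in the gas phase for the ethyl member, 16.2 kcal/mol, is lower than that for the trifluoromethyl member, 17.9 kcal/mol. As to the size, the blind forecast of 3.5 kcal/mol for the gap by which the ethyl member would lie below the other, both barriers taken in electronic energy above the separated molecules at ωB97M-V/def2-TZVP//B3LYP-D3(BJ)/def2-SVP in the gas phase, came out 1.8 kcal/mol too large, which counts as a hit. Going from the ethyl member to the trifluoromethyl member, the barrier in electronic energy above the separated molecules at ωB97M-V/def2-TZVP//B3LYP-D3(BJ)/def2-SVP in the gas phase of the trifluoromethyl member lies 1.7 kcal/mol above that of the ethyl member.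

How far has each new bond come at the transition state? Bond orders are Wiberg bond orders in the IAO basis and charges are IAO charges, at B3LYP-D3(BJ)/def2-SVP. The change sits on C6, and the bond to ask about is C6-C7. At the transition state of the ethyl member, C6-C7 is less advanced than C5-C8, and at the transition state of the trifluoromethyl member, C6-C7 is less advanced than C5-C8. Along the whole path, the transition state is early in both members.

What charge sits on the atom that carries the group? The charge on C6 at the transition state of the ethyl member, -0.09 e, is more positive than that at the transition state of the trifluoromethyl member, -0.20 e. Its partner C7 shows a charge of 0.22 e on C7 at the transition state of the ethyl member and a charge of 0.24 e on C7 at the transition state of the trifluoromethyl member.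

The methylene ends and the overall progress of the bonds come next. The two members are about the same in the mean share of their change in bond order that the two forming bonds have made, the charge on C5, the charge on C8 and the synchronicity, all at the transition state.

Where does the step end? In each member the product has its ring double bond between C9 and C1, and the reaction energy in electronic energy between the separate, relaxed molecules of the two sides at ωB97M-V/def2-TZVP//B3LYP-D3(BJ)/def2-SVP in the gas phase for the ethyl member, -46.2 kcal/mol, and that for the trifluoromethyl member, -45.8 kcal/mol, are about the same.

Beside these stands a second pair of barriers, and the barrier in electronic energy above the separated molecules at B3LYP-D3(BJ)/def2-SVP in the gas phase for the trifluoromethyl member, 9.4 kcal/mol, is higher than that for the ethyl member, 8.3 kcal/mol.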